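`c1ccc(C[n:4]2[n:1][n:5][c:2](-c3ccccc3)[n:8]2)cc1`

Which of the bonds C2-N5, N4-N1, C2-N8 and N1-N5 break and which end as multiple bonds in `c1ccc(C[n:4]2[n:1][n:5][c:2](-c3ccccc3)[n:8]2)cc1>>c1ccc(C[N-:4][N+:8]#[C:2]c2ccccc2)cc1.[N:1]#[N:5]`, and what does each reacting atom bear?

As drawn, from left to right, this step is a loss of dinitrogen from a 2,5-disubstituted tetrazole to a nitrile imine.

Two bonds break, C2-N5 and N4-N1. No pair of atoms that is unbonded in the reactant ends up bonded, so nothing has to be made between separate atoms; what is made is extra bonding between atoms already joined, in C2-N8 and in N1-N5.

The reactant is a five-membered ring of one carbon and four nitrogens. Round the ring, N4 is bonded to N1, N1 to N5, N5 to C2, C2 to N8, and N8 to N4. The two substituents stand on N4 and C2: N4 carries a benzyl group, attached through its methylene carbon, and C2 carries a phenyl group. N1, N5 and N8 carry no substituent. N1 and N5 are neighbours, so the two ring atoms lost as dinitrogen are one adjacent pair, and breaking C2-N5 and N4-N1 takes exactly this pair out of the ring. N8 keeps both of its ring neighbours, N4 and C2, and the benzyl and phenyl groups stay on the atoms that carry them. No bond to hydrogen changes, and the carbon skeletons of the substituents are the same on both sides of the arrow.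

What is new in the open-chain product is a triple bond between C2 and N8, a formal positive charge on N8 and a formal negative charge on N4. N4 now bears the benzyl group and N8 alone; C2 bears the phenyl group and N8 alone. The second product has a triple bond between N1 and N5, and neither of its atoms carries a charge.

Counted from the reactant at its lowest located minimum; in this class one molecule passes through the saddle point; all at B3LYP-D3(BJ)/def2-SVP, geometries and harmonic frequencies too, as an ideal gas at 298.15 K and 1 atm. Added here are the changes in zero-point energy and thermal enthalpy and the entropy term, which is minus the temperature times the change in entropy. The barrier goes from 42.9 kcal/mol in electronic energy to 38.1 kcal/mol in free energy: by -4.8 kcal/mol. The entropy term alone comes to -1.7 kcal/mol: a single molecule keeps its translation and nearly all its rotation on the way to the saddle point. Over 197 counted reactions of the class: a median of -4.7 kcal/mol, -5.0 kcal/mol to -4.1 kcal/mol for four in five; here it lies inside that range. For a further reaction of the class: its electronic barrier less 4.7 kcal/mol, margin 0.6 kcal/mol: enough in at least four of five counted reactions. Here: 38.2 kcal/mol with the median correction, 38.1 kcal/mol by the calculation: 0.1 kcal/mol apart, inside the margin.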